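How much does the barrier of this step depend on the kind of calculation, and what should I allow for on a next step of the same kind?

Look at the groups on the reacting atoms as the reaction draws them, `[H]/N=[C:1](/N)[C:9](C)(C)[NH:4][C:8](=O)O>>C[C:9](C)=[NH:4].[H]/N=[C:1](/N)[C:8](=O)O`: C1 carries an imine nitrogen with its hydrogen and an amino group, C9 carries two methyl groups and no hydrogen, N4 carries one hydrogen, and C8 carries a carbonyl oxygen and a hydroxyl group. A class here gathers steps in which the same bonds change; in this step a carbon-carbon bond forms, a carbon-carbon bond breaks, a carbon-nitrogen bond breaks and a carbon-nitrogen single bond becomes a double bond; its fellow members are steps that start from one molecule, from two public data sets, recomputed here. In the steps of one class the same bonds change and the same ones share an atom; the members have at most 10 non-hydrogen atoms.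

The reactant is a single open-chain molecule, with an amidine group at one end and a carbamic acid group at the other. C1 is the amidine carbon, and C8 is the carbamic acid carbon. Between them stand C9 and N4, so the backbone runs C1, C9, N4, C8 as a chain of single bonds, and C1 and C8 share no bond in the drawing. Two bonds break, C9-C1 and N4-C8. At the saddle point the reacting atoms C1, C9, N4 and C8 form a ring of four atoms. Two molecules come out of the step. One is `C[C:9](C)=[NH:4]`, in which C9-N4 is a double bond, with C9 now bonded to three atoms and N4 bearing its hydrogen and C9 alone. The other is `[H]/N=[C:1](/N)[C:8](=O)O`, whose new bond C8-C1 joins the amidine carbon directly to the carbon of a carboxylic acid group.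

The geometries come from B3LYP-D3(BJ)/def2-SVP; the barriers, electronic energies in the gas phase, count from the minimum at the reactant end of the path. At B3LYP-D3(BJ)/def2-SVP this step's barrier is 91.5 kcal/mol, at ωB97M-V/def2-TZVP 95.5 kcal/mol: a move by +4.0 kcal/mol. In its class, 162 steps computed alike, the same change comes to +2.0 kcal/mol in the median and to between -2.4 kcal/mol and +4.5 kcal/mol in eight of ten: this step lies inside that span. A median move of +2.0 kcal/mol is less than the scatter around it: the allowance counts for more than the median; what carries over to a next step computed alike is the barrier at B3LYP-D3(BJ)/def2-SVP plus the class's median, with an allowance of 4.4 kcal/mol, as an estimate of the barrier at ωB97M-V/def2-TZVP: in the class itself that held for eight of ten or more of the steps. Taken as it is, this step's barrier at B3LYP-D3(BJ)/def2-SVP misses the one at ωB97M-V/def2-TZVP by 4.0 kcal/mol; the class's median added gives a sum of 93.5 kcal/mol, 2.0 kcal/mol away: within the allowance. This step is itself among the 162 steps counted.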